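Two molecules, the diene `CS(=O)(=O)[C:5]([CH:8]=[CH2:7])=[CH2:4]` and the aldehyde `FC(F)C[CH:3]=[O:1]`, can join in four ways, and each way closes a six-membered ring. The two ends of the diene, C4 and C7, take up the two atoms of the carbonyl group, C3 and O1. The fork lies in which end meets which atom. On the meta paths C4-C3 forms and C7-O1 forms, as in the exo meta reaction `CS(=O)(=O)[C:5]([CH:8]=[CH2:7])=[CH2:4].FC(F)C[CH:3]=[O:1]>>CS(=O)(=O)[C:5]1=[CH:8][CH2:7][O:1][C@@H:3](CC(F)F)[CH2:4]1`. On the para paths C7-C3 forms and C4-O1 forms, as in the exo para reaction `CS(=O)(=O)[C:5]([CH:8]=[CH2:7])=[CH2:4].FC(F)C[CH:3]=[O:1]>>CS(=O)(=O)[C:5]1=[CH:8][CH2:7][C@H:3](CC(F)F)[O:1][CH2:4]1`. In the meta product `CS(=O)(=O)[C:5]1=[CH:8][CH2:7][O:1][C@@H:3](CC(F)F)[CH2:4]1` O1 sits between C7 and C3, and C3 is joined to C4. In the para product `CS(=O)(=O)[C:5]1=[CH:8][CH2:7][C@H:3](CC(F)F)[O:1][CH2:4]1` O1 sits between C3 and C4, and C3 is joined to C7. Each of these two connections comes under two names, exo and endo, and the products of each pair are drawn as mirror images, but the configuration drawn at C3 is arbitrary, as each path gives both enantiomers. On all four paths C3-O1, C4-C5 and C7-C8 drop to single bonds and C5-C8 rises to a double bond, with the methylsulfonyl group staying on C5 and the difluoroethyl group on C3.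

What do the four transition states look like? How high is each barrier, and which names go with which height? Bond orders are Wiberg bond orders in the IAO basis, at B3LYP-D3(BJ)/def2-SVP.

The calculation finds lengths of 2.07 Å for C4-C3 and 2.02 Å for C7-O1 at the transition state of the exo meta path. Here the two forming bonds have made 41% of their change in bond order on average, and the same structure has a synchronicity of 0.90 at the transition state of the exo meta path. The para counterpart of this exo path comes to lengths of 2.09 Å for C7-C3 and 1.99 Å for C4-O1 at the transition state of the exo para path. Here the two forming bonds have made 42% of their change in bond order on average, and the saddle point has a synchronicity of 0.92 at the transition state of the exo para path. Its endo partner shows lengths of 2.11 Å for C7-C3 and 1.94 Å for C4-O1 at the transition state of the endo para path. At this point the two forming bonds have made 42% of their change in bond order on average, and the structure has a synchronicity of 0.99 at the transition state of the endo para path. The fourth optimised structure has lengths of 2.10 Å for C4-C3 and 1.95 Å for C7-O1 at the transition state of the endo meta path. There the two forming bonds have made 43% of their change in bond order on average, and the saddle point comes to a synchronicity of 0.97 at the transition state of the endo meta path.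

Now the heights, for which here the level is ωB97M-V/def2-TZVP//B3LYP-D3(BJ)/def2-SVP in the gas phase, energies are told in electronic energy and a barrier is measured from the separated molecules, save where something else is named. The exo meta structure stands at a 23.3 kcal/mol barrier in electronic energy above the separated molecules at ωB97M-V/def2-TZVP//B3LYP-D3(BJ)/def2-SVP in the gas phase on the exo meta path. Next comes a 21.2 kcal/mol barrier in electronic energy above the separated molecules at ωB97M-V/def2-TZVP//B3LYP-D3(BJ)/def2-SVP in the gas phase on the exo para path. Beside these stands a 20.3 kcal/mol barrier in electronic energy above the separated molecules at ωB97M-V/def2-TZVP//B3LYP-D3(BJ)/def2-SVP in the gas phase on the endo para path. The fourth member brings a 22.2 kcal/mol barrier in electronic energy above the separated molecules at ωB97M-V/def2-TZVP//B3LYP-D3(BJ)/def2-SVP in the gas phase on the endo meta path.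

Between the para paths, the barrier in electronic energy above the separated molecules at ωB97M-V/def2-TZVP//B3LYP-D3(BJ)/def2-SVP in the gas phase of the exo para path and that of the endo para path lie 0.9 kcal/mol apart, which counts as about the same. The endo para path and the exo para path lie too close to name a winner. The four barriers span a range of 3.0 kcal/mol between the lowest and the highest value of the barrier in electronic energy above the separated molecules at ωB97M-V/def2-TZVP//B3LYP-D3(BJ)/def2-SVP in the gas phase in the series. Across the fork in connection, the barrier in electronic energy above the separated molecules at ωB97M-V/def2-TZVP//B3LYP-D3(BJ)/def2-SVP in the gas phase on the endo para path, 20.3 kcal/mol, is lower than that on the endo meta path, 22.2 kcal/mol. The barrier in electronic energy above the separated molecules at ωB97M-V/def2-TZVP//B3LYP-D3(BJ)/def2-SVP in the gas phase on the endo para path, 20.3 kcal/mol, is lower than that on the exo meta path, 23.3 kcal/mol.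

Where on the path do the four saddle points lie? The transition state is central in all four paths. And the new bonds of the endo paths? For these, at the transition state of the endo para path, C7-C3 and C4-O1 are about equally far along, and at the transition state of the endo meta path, C4-C3 and C7-O1 are about equally far along.

The products remain: in rising order of the reaction energy in electronic energy between the separate, relaxed molecules of the two sides at ωB97M-V/def2-TZVP//B3LYP-D3(BJ)/def2-SVP in the gas phase: the endo meta path, -33.9 kcal/mol, and the exo meta path, -33.9 kcal/mol, about the same; the endo para path, -32.8 kcal/mol, and the exo para path, -32.8 kcal/mol, about the same. Does the reaction energy go along with the barrier here?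

Among the four paths, in every pair that differs in both, the lower barrier in electronic energy above the separated molecules at ωB97M-V/def2-TZVP//B3LYP-D3(BJ)/def2-SVP in the gas phase goes with the higher reaction energy between the separate, relaxed molecules of the two sides; in one further pair the barrier differs though the reaction energy does not.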